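`Brc1ccc[n:7][c:1]1[N:4]=[N+:3]=[N-:8]`

A: Take the left side of the drawing. The azide group sits on C1. One neighbour of C1 is the ring nitrogen N7, and the other is the ring carbon that carries the bromine. Drawn out, the step is `Brc1ccc[n:7][c:1]1[N:4]=[N+:3]=[N-:8]>>Brc1ccc[n:7]2[n:8][n:3][n:4][c:1]12`.

B: What does the right side have that the left side lacks?

A: The end nitrogen of the azide group, N8, is bonded to N7, and N7-N8 is the new bond. N4 stays on C1, and N3 stays between N4 and N8. The product has a five-membered ring fused to the six-membered ring, and the bromine stays in its place.

A: The step drawn here, read from left to right, is an azide-tetrazole ring closure.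

B: Which structures stand behind the energies?

A: The saddle point and the minima on both sides were optimised at B3LYP-D3(BJ)/def2-SVP. Every other level is a single point on those structures.

B: That leaves three questions. How high is the barrier at that level, what do the other levels give, and how far does each one lie from it?

A: The convention comes first: what follows is electronic energy at B3LYP-D3(BJ)/def2-SVP in the gas phase wherever nothing else is named, with each barrier counted from the reactant at its lowest located minimum. For this ring closure the calculation gives a barrier in electronic energy above the reactant at its lowest located minimum at B3LYP-D3(BJ)/def2-SVP in the gas phase that comes to 21.0 kcal/mol.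

B: And the other levels, one functional after another?

A: The single points open with a barrier in electronic energy above the reactant at its lowest located minimum at B3LYP/6-31G(d)//B3LYP-D3(BJ)/def2-SVP in the gas phase that comes to 18.8 kcal/mol. Beside it stands a barrier in electronic energy above the reactant at its lowest located minimum at B3LYP/def2-SVP//B3LYP-D3(BJ)/def2-SVP in the gas phase that comes to 21.5 kcal/mol.

B: The next functional comes with two basis sets. What do they give?

A: One single point yields a barrier in electronic energy above the reactant at its lowest located minimum at PBE0-D3(BJ)/def2-SVP//B3LYP-D3(BJ)/def2-SVP in the gas phase that comes to 21.2 kcal/mol. The other yields a barrier in electronic energy above the reactant at its lowest located minimum at PBE0-D3(BJ)/def2-TZVP//B3LYP-D3(BJ)/def2-SVP in the gas phase that comes to 20.3 kcal/mol. The list closes with a barrier in electronic energy above the reactant at its lowest located minimum at ωB97M-V/def2-TZVP//B3LYP-D3(BJ)/def2-SVP in the gas phase that comes to 20.4 kcal/mol.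

B: Where does the product lie against the reactant, level by level?

A: For the two sides the calculation has a reaction energy of 2.2 kcal/mol in electronic energy between the separate, relaxed molecules of the two sides at B3LYP-D3(BJ)/def2-SVP in the gas phase. The single points go on with a reaction energy of -0.5 kcal/mol in electronic energy between the separate, relaxed molecules of the two sides at B3LYP/6-31G(d)//B3LYP-D3(BJ)/def2-SVP in the gas phase. Next stands a reaction energy of 2.7 kcal/mol in electronic energy between the separate, relaxed molecules of the two sides at B3LYP/def2-SVP//B3LYP-D3(BJ)/def2-SVP in the gas phase. Then comes a reaction energy of -2.1 kcal/mol in electronic energy between the separate, relaxed molecules of the two sides at PBE0-D3(BJ)/def2-SVP//B3LYP-D3(BJ)/def2-SVP in the gas phase. After it there is a reaction energy of -3.5 kcal/mol in electronic energy between the separate, relaxed molecules of the two sides at PBE0-D3(BJ)/def2-TZVP//B3LYP-D3(BJ)/def2-SVP in the gas phase. The series ends with a reaction energy of -3.7 kcal/mol in electronic energy between the separate, relaxed molecules of the two sides at ωB97M-V/def2-TZVP//B3LYP-D3(BJ)/def2-SVP in the gas phase.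

B: Now the barriers again. Set beside the geometry's own level, in the same order, what is each shift?

A: Going from B3LYP-D3(BJ)/def2-SVP to B3LYP/6-31G(d)//B3LYP-D3(BJ)/def2-SVP, in electronic energy in the gas phase, lowers the barrier, counted from the reactant at its lowest located minimum, by 2.2 kcal/mol. For the next single point, going from B3LYP-D3(BJ)/def2-SVP to B3LYP/def2-SVP//B3LYP-D3(BJ)/def2-SVP, in electronic energy in the gas phase, moves the barrier, counted from the reactant at its lowest located minimum, by 0.5 kcal/mol, which counts as about the same. Turning to the following pair, going from B3LYP-D3(BJ)/def2-SVP to PBE0-D3(BJ)/def2-SVP//B3LYP-D3(BJ)/def2-SVP, in electronic energy in the gas phase, moves the barrier, counted from the reactant at its lowest located minimum, by 0.2 kcal/mol, which counts as about the same. Its partner reads likewise in form: going from B3LYP-D3(BJ)/def2-SVP to PBE0-D3(BJ)/def2-TZVP//B3LYP-D3(BJ)/def2-SVP, in electronic energy in the gas phase, moves the barrier, counted from the reactant at its lowest located minimum, by 0.7 kcal/mol, which counts as about the same. And for the closing level, going from B3LYP-D3(BJ)/def2-SVP to ωB97M-V/def2-TZVP//B3LYP-D3(BJ)/def2-SVP, in electronic energy in the gas phase, moves the barrier, counted from the reactant at its lowest located minimum, by 0.6 kcal/mol, which counts as about the same.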